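`COC(N=[C:7]=[N:4]C)OC.[O:5]=[CH:2][OH:8]`

The bonds to be made are N4-H8 and C7-O5, and the bond to be broken is O8-H8, in the reaction `COC(N=[C:7]=[N:4]C)OC.[O:5]=[CH:2][OH:8]>>COC(/N=[C:7](/[NH:4]C)[O:5][CH:2]=[O:8])OC`. The step drawn here, read from left to right, is an addition of a carboxylic acid to a carbodiimide over a ring of six, giving the O-acylisourea. The carbodiimide `C[N:4]=[C:7]=NC(OC)OC` has its central carbon C7 doubly bonded to two nitrogens: N4, which bears a methyl group, and an unlabelled nitrogen, which bears a dimethoxymethyl group, a carbon with two methoxy groups and one hydrogen. The acid `[O:5]=[CH:2][OH:8]` is formic acid: its carbon C2 bears one hydrogen, the carbonyl oxygen O5 and the hydroxyl oxygen O8, which holds H8. H8 passes from O8 to N4, and O5 attaches to C7. N4-C7 drops to a single bond, O5-C2 drops to a single bond, and C2-O8 rises to a double bond. In the product `C[NH:4]/[C:7](=N/C(OC)OC)[O:5][CH:2]=[O:8]`, N4 bears the former H8 and its methyl group, C7 bears O5, and O5 links C7 to a formyl group whose carbonyl oxygen is O8. Electronic energies in the gas phase, barriers from the separated molecules; both levels on geometries from B3LYP-D3(BJ)/def2-SVP. From B3LYP-D3(BJ)/def2-SVP to ωB97M-V/def2-TZVP this step's barrier goes from 2.2 kcal/mol to 8.0 kcal/mol: by +5.8 kcal/mol. Among the 53 steps of its class computed alike the median move is +6.5 kcal/mol; between +5.8 kcal/mol and +7.2 kcal/mol lie eight of ten: this step lies at the lower edge of that span. For a next step of this class computed alike, add the class's median to its barrier at B3LYP-D3(BJ)/def2-SVP and allow 0.7 kcal/mol either way for the barrier at ωB97M-V/def2-TZVP: among the steps counted the allowance covered eight of ten or more. 5.8 kcal/mol is this step's miss with nothing added, 0.7 kcal/mol its miss with the median added (2.2 kcal/mol gives 8.7 kcal/mol, against 8.0 kcal/mol at ωB97M-V/def2-TZVP); the second is within the allowance. None of the 53 steps counted is this step.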